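What can the drawing alone settle? The step as drawn is `c1(Cn2c3c(c[c:1]([Cl:4])c(c3)Cl)nc2N)cc(Cl)c(cc1)Cl.C[S-:3]>>c12cc([c:1]([S:3]C)cc1nc(n2Cc1cc(c(cc1)Cl)Cl)N)Cl.[Cl-:4]`. The substrate has a six-membered carbon ring fused to a five-membered ring with two nitrogens. That five-membered ring bears an amino group, and one of its nitrogens carries a methylene group linked to a dichlorinated benzene ring. C1 carries Cl4. One ring neighbour of C1 carries a second chlorine, and the other carries hydrogen. S3 bears a methyl group and the formal negative charge. Between the two sides, C1-S3 forms and C1-Cl4 breaks, and Cl4 appears as chloride.

The drawing shows an attack by an anionic nucleophile on a halogen-bearing aromatic carbon.

How high is the saddle point between these two sides? In which kind of energy is that height given, and from which zero? Throughout this text, gas-phase electronic energy is meant, measured from the isolated molecules, unless said otherwise. The neural network potential OrbMol v2 yielded both geometries and energies.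

In these terms the computation returns a barrier of 3.6 kcal/mol, in electronic energy, above the isolated molecules. The barrier rests on one starting conformer.

Is bare electronic energy the right kind to quote? The next kind on hand treats the low modes after Grimme, which means giving each vibration an entropy between that of a harmonic oscillator and that of a free rotor, the softer the vibration, the closer to the rotor, while zero-point energy and enthalpy stay harmonic. What does this change of kind do to the number? The barrier measured from the separated molecules grows by 11.8 kcal/mol as free energy (298 K, 1 atm, Grimme's treatment of low modes) replaces electronic energy. The same saddle point stands at a barrier of 15.4 kcal/mol, in free energy, above the isolated molecules.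

That leaves the zero of the count. Does the number stay put when the zero moves? From the partners' complex the electronic barrier is 8.5 kcal/mol higher than from the isolated molecules. The figure itself is a barrier of 12.1 kcal/mol, in electronic energy, above the partners' complex. Free energy on this zero gives a barrier of 12.6 kcal/mol, in free energy, above the partners' complex.

And where does the step lead? The calculation reports a -28.0 kcal/mol reaction energy, in electronic energy, from the first minimum to the last, the products lying together as one complex (a count from the complex of the reactants, not from the separate molecules). The potential imitates ωB97M-V with def2-TZVPD. The energy of the saddle point was lowered by three tenths of a kcal/mol, to match DFT on steps of this kind.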